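`FC(F)(F)[C:10]([CH:9]=[C:1]=[O:5])=[O:2].[CH2:6]=[O:8]>>FC(F)(F)[C:10]1=[CH:9][C:1](=[O:5])[O:8][CH2:6][O:2]1`

`C1CC([C:10]([CH:9]=[C:1]=[O:5])=[O:2])C1.[CH2:6]=[O:8]>>C1CC([C:10]2=[CH:9][C:1](=[O:5])[O:8][CH2:6][O:2]2)C1`

One class holds both reactions shown: taken from left to right as drawn, either one is a [4+2] cycloaddition of an alpha-oxoketene with a carbonyl compound to a 1,3-dioxin-4-one.

Both reactions share one left-hand partner, a methylene carbon C6 doubly bonded to O8. Its companion on the left-hand side, in the trifluoromethyl member as in the cyclobutyl member, is an alpha-oxoketene: C1 carries O5 and is doubly bonded to C9, and C9 is joined to the carbonyl carbon C10, which is doubly bonded to O2. The right-hand side of each reaction holds a single molecule with a six-membered ring. That ring runs O2, C6, O8, C1, C9, C10 and back to O2, and O5 stays outside it as the carbonyl oxygen on C1. Two bonds are new: O2-C6 forms and C1-O8 forms. No bond breaks as drawn. C6-O8, O2-C10 and C9-C1 each drop to a single bond, and C10-C9 rises to a double bond. The one group that is changed is the substituent on C10: trifluoromethyl in the trifluoromethyl member, cyclobutyl in the cyclobutyl member. On the left-hand side it stands on C10, an atom whose bonds to O2 and C9 change. On the right-hand side it stands on the same atom, now a ring atom next to O2, one end of a new bond.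

Only the medium changes; the reaction energies stay electronic and at B3LYP-D3(BJ)/def2-SVP; in the solvent model no structure is relaxed again: reactants and products stand as optimised in the gas phase; which member has the lower, that is the more negative, reaction energy is said only for differences above 1.0 kcal/mol; either member's reaction energy is a difference between the separate, relaxed molecules of the two sides: right-hand side less left-hand side. In the gas phase, -35.2 kcal/mol is computed as the reaction energy of the trifluoromethyl member, -36.9 kcal/mol as that of the cyclobutyl member: a difference of 1.7 kcal/mol, and the cyclobutyl member lies lower. In a conductor-like polarizable continuum model of toluene the reaction energy of the trifluoromethyl member is -34.6 kcal/mol and that of the cyclobutyl member -36.4 kcal/mol: the cyclobutyl member is lower in reaction energy by 1.8 kcal/mol. On paper, the cyclobutyl member's reaction forwards and the trifluoromethyl member's backwards add up to an exchange, whose energy is the cyclobutyl member's reaction energy less the trifluoromethyl member's. Between the gas phase and the conductor-like model of toluene the shifts in reaction energy are +0.6 kcal/mol for the trifluoromethyl member, +0.5 kcal/mol for the cyclobutyl member: the difference goes from -1.7 kcal/mol to -1.8 kcal/mol, a change of 0.1 kcal/mol. Within the class (824 counted pairs from 468 reactions), one reaction energy shifts by 0.9 kcal/mol and a pair's difference by 0.3 kcal/mol (median sizes); in eight pairs out of ten the difference changes by 0.6 kcal/mol at most; ranking is possible in the gas phase for 551 pairs: in the conductor-like model of toluene the ranking comes out the same in 524, opposite in none, too close to call in 27; this pair was itself counted. In the case of one more pair from this class, the difference in the gas phase is kept as the estimate in the conductor-like model of toluene, with 0.6 kcal/mol either way covering eight cases out of ten; of the 551 ranked pairs the ranking survives in 524; one reaction energy alone shifts by 0.9 kcal/mol in the median, at least double the 0.3 kcal/mol of a difference; whether the continuum model is right in itself, these counts do not say. For this pair the rule is off by 0.1 kcal/mol, a miss within the 0.6 kcal/mol that covers eight pairs in ten; in the gas phase as in the conductor-like model of toluene, the lower reaction energy belongs to the cyclobutyl member.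

How often such an estimate holds was counted on some computed cases of the class; for further cases it may hold less often.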